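At the reactant end of the path stand two partners, with labels on the atoms that react: `[CH:2]#[N+:9][S-:3].O=C(Oc1ccccc1)[CH:5]=[CH2:7]>>O=C(Oc1ccccc1)[C@@H:5]1[S:3][N:9]=[CH:2][CH2:7]1`. The step drawn here, read from left to right, is a 1,3-dipolar cycloaddition of a nitrile sulfide to an alkene.

The nitrile sulfide `[CH:2]#[N+:9][S-:3]` is a chain of three atoms. Its terminal carbon C2 carries one hydrogen and is triply bonded to N9, which bears the formal positive charge. N9 is singly bonded to S3, which bears the formal negative charge. The alkene `O=C(Oc1ccccc1)[CH:5]=[CH2:7]` has its double bond between C5 and C7: C7 is a methylene end, while C5 carries one hydrogen and the phenyl ester group.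

On the right of the arrow stands `O=C(Oc1ccccc1)[C@@H:5]1[S:3][N:9]=[CH:2][CH2:7]1`. There C2 is bonded to C7, and S3 is bonded to C5. Two bonds form, C2-C7 and S3-C5. C7-C5 drops to a single bond. C2-N9 is drawn as a triple bond on the left of the arrow and as a double bond on the right. Sulfur and nitrogen remain bonded to each other on both sides. The drawn product holds a five-membered ring of one sulfur, one nitrogen and three carbons, and the phenyl ester group is its one substituent.

Two conventions apply from here on. Barriers are counted from the complex of the two partners; unless something else is named they are given in electronic energy, in the gas phase, at B3LYP-D3(BJ)/def2-SVP. The bond orders are of Wiberg's kind, in the IAO basis.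

The pairs of atoms to look at are C2 with C7 and S3 with C5. 1% into the stretch of the path in which the bonds change, the electronic energy at B3LYP-D3(BJ)/def2-SVP in the gas phase stands at 5.5 kcal/mol above the complex of the two partners; C2-C7 is 2.73 Å long (bond order 0.05), S3-C5 is 3.09 Å long (0.05).

Where does the transition state lie? The transition state lies at 29% of the stretch of the path in which the bonds change. Judged by how far the bond changes have come, the transition state is early.

How high is that saddle point? The climb to it is a barrier in electronic energy above the complex of the two partners at B3LYP-D3(BJ)/def2-SVP in the gas phase that comes to 9.1 kcal/mol. Beside it stands a barrier in electronic energy above the complex of the two partners at ωB97M-V/def2-TZVP//B3LYP-D3(BJ)/def2-SVP in the gas phase that comes to 13.0 kcal/mol.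

Do the two new bonds change together, or one after the other? C2-C7 is half changed at 41% of the stretch of the path in which the bonds change, and S3-C5 is half changed at 53% of that stretch. The path runs in one stage.

The atoms to return to are C2, C7, S3 and C5, the four that the new bonds join. 97% into the stretch of the path in which the bonds change, the electronic energy at B3LYP-D3(BJ)/def2-SVP in the gas phase stands at 30.0 kcal/mol below the complex of the two partners; C2-C7 is 1.52 Å long (bond order 0.99), S3-C5 is 2.12 Å long (0.82). The point at 97% of that stretch is not the path's end: its energy stands 7.0 kcal/mol above the minimum at the product end of the path. The step has a reaction energy in electronic energy between the minima at the two ends of the path at B3LYP-D3(BJ)/def2-SVP in the gas phase that comes to -37.0 kcal/mol. For steps of this kind the more reliable ωB97M-V/def2-TZVP puts the reaction energy about 10 kcal/mol lower than B3LYP-D3(BJ)/def2-SVP does, which would make it about -47 kcal/mol for this step.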